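The question: for the step `C[N:1](O)[C:8](=O)O.C[CH2:4]C>>C[CH:4](C)[C:8](=O)O.C[NH:1]O`, how far apart do the barriers from two kinds of calculation on one set of geometries stand, does this step go with its class, and what allowance applies to a next step of that class?

On N1 of `C[N:1](O)[C:8](=O)O` sit a methyl group, a hydroxyl group and C8, the carbon of a carboxyl group; C4 of `C[CH2:4]C` is the central carbon of propane and carries two methyl groups, H4 and one further hydrogen. A class here gathers steps in which the same bonds change; in this step a carbon-carbon bond forms, a hydrogen-nitrogen bond forms, a carbon-hydrogen bond breaks and a carbon-nitrogen bond breaks; its fellow members are steps that start from two molecules, from a public data set, recomputed here. In the steps of one class the same bonds change and the same ones share an atom; the members have at most 10 non-hydrogen atoms.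

N1-C8 breaks, which parts the carboxyl group from the nitrogen, and C4-H4 breaks on the propane side. C4-C8 forms and H4-N1 forms, so the two molecules exchange partners: C8 passes from N1 to C4, and H4 passes from C4 to N1. At the saddle point C4, H4, N1 and C8 form a ring of four atoms, whose sides are the two bonds that break and the two that form. In `C[CH:4](C)[C:8](=O)O` C4 now bears the carboxyl group through the new C4-C8 bond, and in `C[NH:1]O` N1 now bears the former H4 in the place of C8.

Counted from the separated molecules: electronic energies, gas phase, geometries from B3LYP-D3(BJ)/def2-SVP throughout. From B3LYP/def2-SVP to B3LYP-D3(BJ)/def2-SVP this step's barrier goes from 79.4 kcal/mol to 72.0 kcal/mol: by -7.4 kcal/mol. The class's own record, 130 steps computed alike: a median move of -6.1 kcal/mol, eight of ten from -7.7 kcal/mol to -4.8 kcal/mol: this step lies inside that span. Take the barrier at B3LYP/def2-SVP of a next step computed alike and add the median of its class; the barrier at B3LYP-D3(BJ)/def2-SVP should lie within 1.6 kcal/mol of that: it held in eight of ten or more of these steps. Taken as it is, this step's barrier at B3LYP/def2-SVP misses the one at B3LYP-D3(BJ)/def2-SVP by 7.4 kcal/mol; with the median added the sum reads 73.3 kcal/mol and misses by 1.3 kcal/mol: within the allowance. The 130 steps counted include this step.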